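`CO[c:8]1o[cH:1][cH:2][cH:6]1.Clc1ccccc1[CH:7]=[O:4]`

When the group on C8 of the five-membered ring changes from ethyl to methoxy, what happens to the barrier of the addition of the aldehyde across that ring, and what differs at the transition state?

The methoxy member is drawn as `CO[c:8]1o[cH:1][cH:2][cH:6]1.Clc1ccccc1[CH:7]=[O:4]>>CO[C@:8]12O[C@H:1]([CH:2]=[CH:6]1)[C@H:7](c1ccccc1Cl)[O:4]2`. The ethyl member is the same addition with `CC[c:8]1[cH:6][cH:2][cH:1]o1` in place of `CO[c:8]1[cH:6][cH:2][cH:1]o1`, and the partner `[O:4]=[CH:7]c1ccccc1Cl` stays as it is. The aldehyde adds across C1 and C8, the two ring carbons bonded to the ring oxygen. Two bonds form: C1-C7 joins a ring carbon to the aldehyde carbon, and C8-O4 joins the other ring carbon to the aldehyde oxygen. C2-C6 rises to a double bond, C1-C2 drops to a single bond, C6-C8 drops to a single bond, and C7-O4 drops to a single bond.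

The varied group sits directly on C8, an atom that gains a bond, and nothing else in the two reactions differs. How high is the barrier in each member, and which of the forming bonds looks different at the transition state?

Unless something else is named, an energy here is an electronic energy at ωB97M-V/def2-TZVP on geometries from B3LYP-D3(BJ)/def2-SVP in the gas phase and a barrier is counted from the separated molecules. In the calculation, from the ethyl member to the methoxy member the barrier in electronic energy above the separated molecules at ωB97M-V/def2-TZVP//B3LYP-D3(BJ)/def2-SVP in the gas phase goes down by 6.7 kcal/mol, from 18.9 kcal/mol to 12.2 kcal/mol. For comparison, the barrier in electronic energy above the separated molecules at B3LYP-D3(BJ)/def2-SVP in the gas phase for the methoxy member, 10.9 kcal/mol, is lower than that for the ethyl member, 18.5 kcal/mol.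

Now the transition states. Bond orders are Wiberg bond orders in the IAO basis, at B3LYP-D3(BJ)/def2-SVP. The bond to ask about is C8-O4, on the atom that carries the changed group. In the optimised structures, the share of its change in bond order that C8-O4 has made at the transition state of the methoxy member, 31%, is smaller than that at the transition state of the ethyl member, 43%. Now the other forming bond, C1-C7, and the mean of the two: the two members are about the same in the mean share of their change in bond order that the two forming bonds have made and the share of its change in bond order that C1-C7 has made, all at the transition state. Which of the two new bonds has come further in each member? C1-C7 is further along than C8-O4 at the transition state of the ethyl member, and at the transition state of the methoxy member, C1-C7 is further along than C8-O4. How evenly do the two bonds change? The synchronicity at the transition state of the ethyl member, 0.80, is larger than that at the transition state of the methoxy member, 0.64. Where on the path does the saddle point lie? Here the transition state is central in both members. And where does the step end? The reaction energy in electronic energy between the separate, relaxed molecules of the two sides at ωB97M-V/def2-TZVP//B3LYP-D3(BJ)/def2-SVP in the gas phase for the methoxy member, -6.5 kcal/mol, is lower than that for the ethyl member, -1.3 kcal/mol.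

Does the barrier go along with the share of its change that C8-O4 has made at the transition state?

In this pair the lower barrier in electronic energy above the separated molecules at ωB97M-V/def2-TZVP//B3LYP-D3(BJ)/def2-SVP in the gas phase goes with the smaller share of its change in bond order that C8-O4 has made at the transition state.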